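As drawn, the nitrile ylide `[CH2-:8][N+:4]#[C:3]c1ccc(OC)cc1` carries an anisyl group on C3. N4 links that carbon to C8, a methylene end with a formal negative charge, and N4 itself bears the formal positive charge. In methyl vinyl ether, `[CH2:7]=[CH:9]OC`, the methoxy group sits on C9, and C7 is an unsubstituted methylene end.

Two paths open from these structures, and they differ in which alkene carbon meets C3. On the substituted carbon at substituted carbon path, `COc1ccc([C:3]#[N+:4][CH2-:8])cc1.CO[CH:9]=[CH2:7]>>COc1ccc([C:3]2=[N:4][CH2:8][CH2:7][C@@H:9]2OC)cc1`, C3-C9 forms and C8-C7 forms. On the substituted carbon at unsubstituted carbon path, `COc1ccc([C:3]#[N+:4][CH2-:8])cc1.CO[CH:9]=[CH2:7]>>COc1ccc([C:3]2=[N:4][CH2:8][C@@H:9](OC)[CH2:7]2)cc1`, C3-C7 forms and C8-C9 forms. In both, the double bond of the alkene drops to a single bond, and the C3-N4 triple bond drops to a double bond. Either product is a five-membered ring holding one nitrogen. The methoxy-bearing ring carbon stands adjacent to the carbon that bears the aryl ring in `COc1ccc(C2=NCC[C@@H]2OC)cc1`, and a methylene group separates the two in `COc1ccc(C2=NC[C@@H](OC)C2)cc1`.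

The forecaster reasoned that the methoxy oxygen would push density onto C7 and leave C9 as the electron-poor end. It reasoned that C3 should act as the electrophilic carbon of the ylide, which is probably mistaken, as the aryl-bearing carbon of such a nitrile ylide is usually the nucleophilic end. Taking C3 as electrophilic, the forecaster expected that the controlling interaction would pair the nucleophilic C7 with C3. The forecaster argued that pairing C3 with C9 would, on the same premise, be an electronic mismatch, and that the methoxy group on C9 would sit next to the aryl ring on C3. The forecaster expected that the substituted carbon at unsubstituted carbon path would have the lower barrier, and that a clear gap would separate the two paths.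

The level is ωB97M-V/def2-TZVP//B3LYP-D3(BJ)/def2-SVP in the gas phase and the energies are given in electronic energy, unless something else is named; a barrier is counted from the separated molecules. On the ordering of the barriers, the blind forecast that the substituted carbon at unsubstituted carbon path would have the lower barrier does not hold: the barrier in electronic energy above the separated molecules at ωB97M-V/def2-TZVP//B3LYP-D3(BJ)/def2-SVP in the gas phase on the substituted carbon at unsubstituted carbon path, 11.5 kcal/mol, is higher than that on the substituted carbon at substituted carbon path, 9.8 kcal/mol. The blind forecast of 3.5 kcal/mol for the gap by which the substituted carbon at unsubstituted carbon path would lie below the other, both barriers taken in electronic energy above the separated molecules at ωB97M-V/def2-TZVP//B3LYP-D3(BJ)/def2-SVP in the gas phase, came out 5.2 kcal/mol too large.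

The two transition states come next. By bond order is meant the Wiberg bond order in the IAO basis, by charge the IAO charge, at B3LYP-D3(BJ)/def2-SVP. C3-C9 has made 27% of its change in bond order at the transition state of the substituted carbon at substituted carbon path, and C8-C7 has made 26% of its change in bond order. C3-C9 and C8-C7 are about equally far along at the transition state of the substituted carbon at substituted carbon path. For the rival pairing, C3-C7 has made 27% of its change in bond order at the transition state of the substituted carbon at unsubstituted carbon path, and C8-C9 has made 27% of its change in bond order. C3-C7 and C8-C9 are about equally far along at the transition state of the substituted carbon at unsubstituted carbon path. As for position along the path, the transition state is early in both paths.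

The substituted carbon at substituted carbon path is favoured over the substituted carbon at unsubstituted carbon path, of the paths computed. Between the two saddle points, the barrier in electronic energy above the separated molecules at ωB97M-V/def2-TZVP//B3LYP-D3(BJ)/def2-SVP in the gas phase of the substituted carbon at substituted carbon path lies 1.7 kcal/mol below that of the substituted carbon at unsubstituted carbon path.

What do the charges show at these saddle points? At the aryl-bearing carbon, the charge on C3 at the transition state of the substituted carbon at unsubstituted carbon path, 0.03 e, and that at the transition state of the substituted carbon at substituted carbon path, 0.03 e, are about the same. The remaining reacting carbons carry -0.40 e on C7 at the transition state of the substituted carbon at substituted carbon path, 0.05 e on C9 and -0.24 e on C8. The rival path has -0.37 e on C7 at the transition state of the substituted carbon at unsubstituted carbon path, 0.03 e on C9 and -0.26 e on C8.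

Turning to the products, the reaction energy in electronic energy between the separate, relaxed molecules of the two sides at ωB97M-V/def2-TZVP//B3LYP-D3(BJ)/def2-SVP in the gas phase on the substituted carbon at substituted carbon path, -72.6 kcal/mol, is higher than that on the substituted carbon at unsubstituted carbon path, -73.8 kcal/mol. For a second pair of barriers, the barrier in electronic energy above the separated molecules at B3LYP-D3(BJ)/def2-SVP in the gas phase on the substituted carbon at substituted carbon path, 6.1 kcal/mol, is lower than that on the substituted carbon at unsubstituted carbon path, 8.2 kcal/mol.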